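The forecaster had the drawn structures, the bonds that change, the level and the medium, and it had no number from the calculation. It could read off which atoms are joined and where the propyl group sits, and it could not see a length, a charge or an energy. The step as drawn is `O=C1CC[N+:1](=[CH2:4])[N-:3]1.CCC[CH:6]=[CH2:9]>>CCC[C@H:6]1[N:3]2C(=O)CC[N:1]2[CH2:4][CH2:9]1`. As drawn, from left to right, this step is a 1,3-dipolar cycloaddition of an azomethine imine to an alkene. Partner A is `[CH2:4]=[N+:1]1CCC(=O)[N-:3]1`, which bears N1, N3 and C4, and partner B is `[CH2:9]=[CH:6]CCC`, which bears C6 and C9.

The ring of partner A has five atoms and holds a carbonyl group. That carbonyl group stands on N3, which carries the formal negative charge, and N1, with its formal positive charge, is double-bonded to the methylene carbon C4. Partner B has a propyl group on C6 and a bare terminal carbon, C9. The two new bonds are C4-C9 and N3-C6. C4-N1 drops to a single bond, and C9-C6 drops to a single bond.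

The forecaster reasoned that the unsubstituted carbon C9 would reach for the electron-poor carbon C4. It expected C4-C9 to be the shorter contact at the saddle point. N3-C6 should stay noticeably longer because it would join a delocalized nitrogen to the more substituted carbon C6. The forecaster pictured one bond partly made and the other only starting, and it concluded that the transition state would be central. The forecaster reasoned that an unactivated alkene and the entropic price of bringing two molecules together would both weigh on the free-energy barrier.

The calculation locates an endo transition state with a single imaginary frequency of 369i cm-1. Along the path the bonds change in one stage. The optimised structure has C4-C9 measuring 2.13 Å at the transition state. The forecast of 2.15 Å for C4-C9 proved 0.02 Å too long, which counts as a hit. For the other forming bond, the same structure has N3-C6 measuring 2.36 Å. The forecast of 2.40 Å for N3-C6 proved 0.04 Å too long, which counts as a hit. The product end of the path carries C4-C9 measuring 1.54 Å at the product end of the path and N3-C6 measuring 1.46 Å.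

By bond order is meant the Wiberg bond order in the IAO basis, by charge the IAO charge, at B3LYP-D3(BJ)/def2-SVP. The saddle point has C4-C9 with a bond order of 0.42 at the transition state and N3-C6 with a bond order of 0.26. The two double bonds of the starting molecules appear with C4-N1 with a bond order of 1.36 and C9-C6 with a bond order of 1.53. Counted as progress, C4-C9 has made 41% of its change in bond order, while N3-C6 has made 26% of its change in bond order. The two forming bonds have made 34% of their change in bond order on average. On the place of the saddle point along the path, the blind forecast that the transition state would be central does not hold: the saddle point is early. As for the motion at the saddle point, C4-C9 makes up 76% of the stretching of the two forming bonds in the imaginary mode, and N3-C6 makes up 24% of the stretching of the two forming bonds in the imaginary mode.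

Now for the energy of the step. Energies are given in free energy (low modes after Grimme, 1 M) at ωB97M-V/def2-TZVP//B3LYP-D3(BJ)/def2-SVP in the gas phase and a barrier is counted from the separated molecules, unless something else is named. The cost of distorting each partner into its saddle-point shape comes next: the electronic distortion energy of partner B at B3LYP-D3(BJ)/def2-SVP in the gas phase, 8.7 kcal/mol, is smaller than that of partner A, 13.6 kcal/mol. The 13.6 kcal/mol of electronic energy to distort partner A, the 8.7 kcal/mol of electronic energy to distort partner B and the electronic interaction energy of -18.0 kcal/mol between them add up to the barrier of 4.3 kcal/mol in electronic energy above the separated molecules at B3LYP-D3(BJ)/def2-SVP in the gas phase. Among the frontier orbitals, the gap from the HOMO of partner A to the LUMO of partner B at B3LYP-D3(BJ)/def2-SVP, 6.6 eV, is larger than the gap from the HOMO of partner B to the LUMO of partner A at B3LYP-D3(BJ)/def2-SVP, 5.3 eV. At the saddle point partner A has taken up 0.04 e of charge at the transition state, and partner B has given up 0.04 e of charge at the transition state. The step as a whole comes with a reaction energy of -29.9 kcal/mol at ωB97M-V/def2-TZVP//B3LYP-D3(BJ)/def2-SVP in the gas phase, in free energy (low modes after Grimme, 1 M), between the separate, relaxed molecules of the two sides. For the climb itself, with the saddle point and the minima on both sides kept as optimised at B3LYP-D3(BJ)/def2-SVP, the barrier in free energy (low modes after Grimme, 1 M) above the separated molecules in the gas phase comes to 17.8 kcal/mol at B3LYP-D3(BJ)/def2-SVP, 25.7 kcal/mol at B3LYP/6-31G(d), 22.4 kcal/mol at B3LYP-D3(BJ)/def2-TZVP, 22.0 kcal/mol at ωB97X-D/6-311+G(d,p) and 23.0 kcal/mol at ωB97M-V/def2-TZVP. The blind forecast of 28.0 kcal/mol for the barrier in free energy (low modes after Grimme, 1 M) above the separated molecules at ωB97M-V/def2-TZVP//B3LYP-D3(BJ)/def2-SVP in the gas phase proved 5.0 kcal/mol too high.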